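The forecaster saw the two drawn molecules, the product, the list of bonds that change, and the method; it saw no geometry, no energy and no bond order. The whole step is `Cl[C:5]([CH:7]=[CH2:9])=[CH2:6].COC(=O)[C:8](CO)=[CH2:2]>>COC(=O)[C@:8]1(CO)[CH2:6][C:5](Cl)=[CH:7][CH2:9][CH2:2]1`. For naming, partner A is `[CH2:9]=[CH:7][C:5](=[CH2:6])Cl`, which bears C5, C6, C7 and C9, and partner B is `[CH2:2]=[C:8](CO)C(=O)OC`, which bears C2 and C8. The drawn structures tell the following. C5 carries the chlorine and lies between C6 and C7, and C9 is the open methylene end beyond C7. In the other molecule C2 is a methylene carbon, while C8 carries both the ester group and the hydroxymethyl group. C9-C2 forms and C6-C8 forms, so a ring of six carbon atoms closes in the product `COC(=O)[C@@:8]1(CO)[CH2:2][CH2:9][CH:7]=[C:5](Cl)[CH2:6]1`. C7-C5 rises to a double bond. C9-C7 drops to a single bond, C5-C6 drops to a single bond, and C2-C8 drops to a single bond.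

From these structures alone the forecaster reasoned toward the two new bonds. It reasoned that the carbon bearing two groups would resist close approach, and that bonding to it would be electronically less easy. The unsubstituted methylene carbon was thought to accept its new bond more readily. The forecaster concluded that the bond to the methylene carbon should be short at the saddle point, and that the bond to the substituted carbon should still be long. On the barrier, the forecaster argued that the alkene would be helped by one ester group only, that the substituted carbon would add to the cost, and that the exo approach would bring no extra stabilisation. With long forming bonds and reactant geometries that it pictured as largely intact, the forecaster expected an early transition state.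

The calculated saddle point is exo, with the ester carbonyl group s-cis to the reacting double bond beside it, and its reacting atoms form a ring of six. Its geometry comes before any energy. At the methylene end of partner B the optimised structure has a C9-C2 distance of 2.12 Å at the transition state. The forecast of 2.15 Å for C9-C2 is 0.03 Å longer than the calculated value and counts as a hit. At the carbon that carries the two groups, the same structure has a C6-C8 distance of 2.48 Å. On this second contact, the forecast of 2.60 Å for C6-C8 is 0.12 Å longer than the calculated value and counts as a hit. For reference, the finished ring shows a C9-C2 distance of 1.53 Å at the product end of the path and a C6-C8 distance of 1.54 Å. The motion across the saddle point is described by a single imaginary frequency of 423i cm-1.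

How far the electrons have moved is the next question, and a convention is needed for it: by bond order is meant the Wiberg bond order in the IAO basis, by charge the IAO charge, at B3LYP-D3(BJ)/def2-SVP. In these terms C9-C2 has made 42% of its change in bond order at the transition state, and C6-C8 has made 24% of its change in bond order. On average the two forming bonds stand at 33% of their change in bond order. Regarding the place of the saddle point on the way from reactants to product: the blind forecast that the transition state would be early holds: the saddle point is early.

The height remains, and it needs a convention too: energies are given in electronic energy at ωB97M-V/def2-TZVP//B3LYP-D3(BJ)/def2-SVP in the gas phase, unless something else is named, and a barrier is counted from the separated molecules. Bringing the two molecules into their shapes at the saddle point has a price for each of them, and the electronic distortion energy of partner A at B3LYP-D3(BJ)/def2-SVP in the gas phase, 17.3 kcal/mol, is larger than that of partner B, 11.7 kcal/mol. Against this stands an electronic interaction energy of -19.1 kcal/mol between the two distorted partners at the transition state at B3LYP-D3(BJ)/def2-SVP in the gas phase. At the level of the geometry the result is a barrier in electronic energy above the separated molecules at B3LYP-D3(BJ)/def2-SVP in the gas phase that comes to 10.0 kcal/mol. The product side is reached with a reaction energy in electronic energy between the separate, relaxed molecules of the two sides at ωB97M-V/def2-TZVP//B3LYP-D3(BJ)/def2-SVP in the gas phase that comes to -48.7 kcal/mol. With the energy refined on the same geometry, the calculation arrives at a barrier in electronic energy above the separated molecules at ωB97M-V/def2-TZVP//B3LYP-D3(BJ)/def2-SVP in the gas phase that comes to 18.3 kcal/mol. The blind forecast of 21.5 kcal/mol for the barrier in electronic energy above the separated molecules at ωB97M-V/def2-TZVP//B3LYP-D3(BJ)/def2-SVP in the gas phase lies 3.2 kcal/mol over the calculated value.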